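The question: how high is the barrier of this step at each level of theory applied to its structures?

In `C1CC1[N+:5](=[CH2:6])[O-:2]` the methylene end C6 is bonded to N5, which carries the cyclopropyl group and a formal positive charge; N5 also holds O2, the atom with the formal negative charge. In `C[C:7]#[C:4]c1ccc(F)cc1` the triple bond C4-C7 has the fluorophenyl group on C4 and the methyl group on C7. The product is `C[C:7]1=[C:4](c2ccc(F)cc2)[CH2:6][N:5](C2CC2)[O:2]1`, whose ring runs through O2, N5, C6, C4 and C7. Reading the two sides against each other, C6-C4 forms, O2-C7 forms and C6-N5 drops to a single bond, while C4-C7, triple on the left, is double on the right.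

The step drawn here, read from left to right, is a 1,3-dipolar cycloaddition of a nitrone to an alkyne.

At the saddle point the reacting atoms form a ring of five atoms. That saddle point and the minima on both sides were optimised at B3LYP-D3(BJ)/def2-SVP in the gas phase, and every other level is a single point on those structures. How high is the barrier at the level of the geometry? What does each other level give for this saddle point? How large is each shift?

Unless something else is named, an energy here is an electronic energy at B3LYP-D3(BJ)/def2-SVP in the gas phase and a barrier is counted from the separated molecules. For this step the calculation finds a barrier that comes to 10.7 kcal/mol in electronic energy above the separated molecules at B3LYP-D3(BJ)/def2-SVP in the gas phase.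

The single points begin with the two levels that keep the basis set of the geometry. The first of them gives a barrier that comes to 19.0 kcal/mol in electronic energy above the separated molecules at B3LYP/def2-SVP//B3LYP-D3(BJ)/def2-SVP in the gas phase. Next comes a barrier that comes to 13.0 kcal/mol in electronic energy above the separated molecules at ωB97X-D/def2-SVP//B3LYP-D3(BJ)/def2-SVP in the gas phase. Then follow the two levels with the other basis set. One of these brings a barrier that comes to 14.8 kcal/mol in electronic energy above the separated molecules at B3LYP-D3(BJ)/def2-TZVP//B3LYP-D3(BJ)/def2-SVP in the gas phase. The last level brings a barrier that comes to 14.9 kcal/mol in electronic energy above the separated molecules at ωB97M-V/def2-TZVP//B3LYP-D3(BJ)/def2-SVP in the gas phase.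

Now the reaction energies, in the same order of levels. The level of the geometry gives a reaction energy that comes to -49.1 kcal/mol in electronic energy between the separate, relaxed molecules of the two sides at B3LYP-D3(BJ)/def2-SVP in the gas phase. The first single point gives a reaction energy that comes to -41.2 kcal/mol in electronic energy between the separate, relaxed molecules of the two sides at B3LYP/def2-SVP//B3LYP-D3(BJ)/def2-SVP in the gas phase. The second yields a reaction energy that comes to -54.7 kcal/mol in electronic energy between the separate, relaxed molecules of the two sides at ωB97X-D/def2-SVP//B3LYP-D3(BJ)/def2-SVP in the gas phase. The third yields a reaction energy that comes to -42.6 kcal/mol in electronic energy between the separate, relaxed molecules of the two sides at B3LYP-D3(BJ)/def2-TZVP//B3LYP-D3(BJ)/def2-SVP in the gas phase. The fourth brings a reaction energy that comes to -50.8 kcal/mol in electronic energy between the separate, relaxed molecules of the two sides at ωB97M-V/def2-TZVP//B3LYP-D3(BJ)/def2-SVP in the gas phase.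

That leaves the shifts of the barrier, again level by level. The opening one is this: in electronic energy in the gas phase, the change from B3LYP-D3(BJ)/def2-SVP to B3LYP/def2-SVP//B3LYP-D3(BJ)/def2-SVP raises the barrier, counted from the separated molecules, by 8.3 kcal/mol. For the second single point, in electronic energy in the gas phase, the change from B3LYP-D3(BJ)/def2-SVP to ωB97X-D/def2-SVP//B3LYP-D3(BJ)/def2-SVP raises the barrier, counted from the separated molecules, by 2.3 kcal/mol. With the other basis set, in electronic energy in the gas phase, the change from B3LYP-D3(BJ)/def2-SVP to B3LYP-D3(BJ)/def2-TZVP//B3LYP-D3(BJ)/def2-SVP raises the barrier, counted from the separated molecules, by 4.1 kcal/mol. Finally, in electronic energy in the gas phase, the change from B3LYP-D3(BJ)/def2-SVP to ωB97M-V/def2-TZVP//B3LYP-D3(BJ)/def2-SVP raises the barrier, counted from the separated molecules, by 4.2 kcal/mol.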